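Read from left to right, the step is drawn as `Fc1ccc([C:9]#[N+:7][CH2-:5])cc1.C[Se][CH:4]=[CH2:3]>>C[Se][C@H:4]1[CH2:5][N:7]=[C:9](c2ccc(F)cc2)[CH2:3]1`. A fluorinated aryl ring sits on C9. C5 is a methylene carbon with a formal negative charge, and it is bonded to N7, which carries the formal positive charge. In the other molecule a methylselenyl group sits on C4, and C3 is a terminal methylene carbon. As drawn, from left to right, this step is a 1,3-dipolar cycloaddition of a nitrile ylide to an alkene. The bonds C9-C3 and C5-C4 form, N7-C9 drops from a triple to a double bond, and C3-C4 drops to a single bond. The product `C[Se][C@H]1CN=C(c2ccc(F)cc2)C1` holds a five-membered ring.

The forecaster reasoned that a high-lying filled orbital and an easily bent linear ylide should make the addition easy. The selenium substituent should ease it slightly further by polarising the alkene, while the fluoroaryl and methylselenyl groups should add some cost. For the overall change the forecaster expected an exothermic result. It reasoned that two strong carbon-carbon sigma bonds and a carbon-nitrogen double bond would replace one alkene pi bond and the weak bonding of the dipole. It reasoned that lost conjugation between the aryl ring and the dipole should temper this.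

The setting, unless another is named: electronic energy, ωB97M-V/def2-TZVP//B3LYP-D3(BJ)/def2-SVP, the gas phase, with a barrier measured from the separated molecules. The calculation places the saddle point at a barrier of 7.3 kcal/mol in electronic energy above the separated molecules at ωB97M-V/def2-TZVP//B3LYP-D3(BJ)/def2-SVP in the gas phase. On the height of that saddle point, the blind forecast of 8.0 kcal/mol for the barrier in electronic energy above the separated molecules at ωB97M-V/def2-TZVP//B3LYP-D3(BJ)/def2-SVP in the gas phase proved 0.7 kcal/mol too high, which counts as a hit.

The separated molecules are one possible zero, and the partners once they have met are another. The second choice gives a barrier of 12.9 kcal/mol in electronic energy above the complex of the two partners at ωB97M-V/def2-TZVP//B3LYP-D3(BJ)/def2-SVP in the gas phase. Counted from the complex of the two partners the barrier in electronic energy at B3LYP-D3(BJ)/def2-SVP in the gas phase is 7.4 kcal/mol higher than counted from the separated molecules. Keep basis-set superposition in mind: with a double-zeta basis, partners that sit close use each other's basis functions, so the complex and the saddle point both come out a few kcal/mol too low relative to the separated molecules.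

The level of theory is the next thing to vary, with the geometries held fixed. One set of structures, the saddle point and the minima on both sides as optimised at B3LYP-D3(BJ)/def2-SVP, gives a barrier in electronic energy above the separated molecules in the gas phase of 4.4 kcal/mol at B3LYP-D3(BJ)/def2-SVP, 11.0 kcal/mol at B3LYP/6-31G(d), 3.8 kcal/mol at PBE0-D3(BJ)/def2-SVP and 7.3 kcal/mol at ωB97M-V/def2-TZVP. Two of these values can also be stated as shifts. From B3LYP-D3(BJ)/def2-SVP to B3LYP/6-31G(d)//B3LYP-D3(BJ)/def2-SVP the barrier, counted from the separated molecules, rises by 6.6 kcal/mol; both barriers are in electronic energy in the gas phase. From B3LYP-D3(BJ)/def2-SVP to PBE0-D3(BJ)/def2-SVP//B3LYP-D3(BJ)/def2-SVP the barrier, counted from the separated molecules, moves by 0.6 kcal/mol: the two values count as about the same; both barriers are in electronic energy in the gas phase.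

The medium is the last thing to vary. At B3LYP-D3(BJ)/def2-SVP, in electronic energy, a conductor-like polarizable continuum model of acetonitrile in place of the gas phase raises the barrier, counted from the separated molecules, by 1.3 kcal/mol, and at B3LYP-D3(BJ)/def2-SVP, in electronic energy, the SMD (solvation model based on density) continuum model of acetonitrile in place of the gas phase raises the barrier, counted from the separated molecules, by 1.1 kcal/mol. Two models of a second solvent complete the comparison. At B3LYP-D3(BJ)/def2-SVP, in electronic energy, a conductor-like polarizable continuum model of toluene in place of the gas phase moves the barrier, counted from the separated molecules, by 0.8 kcal/mol: the two values count as about the same, and at B3LYP-D3(BJ)/def2-SVP, in electronic energy, the SMD (solvation model based on density) continuum model of toluene in place of the gas phase moves the barrier, counted from the separated molecules, by 0.8 kcal/mol: the two values count as about the same.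

The step ends with a reaction energy of -73.0 kcal/mol in electronic energy between the minima at the two ends of the path at ωB97M-V/def2-TZVP//B3LYP-D3(BJ)/def2-SVP in the gas phase. The path closes with a reaction energy of -65.4 kcal/mol in electronic energy between the minima at the two ends of the path at B3LYP-D3(BJ)/def2-SVP in the gas phase. The calculation adds a reaction energy of -78.6 kcal/mol in electronic energy between the separate, relaxed molecules of the two sides at ωB97M-V/def2-TZVP//B3LYP-D3(BJ)/def2-SVP in the gas phase. The blind forecast of -55.0 kcal/mol for the reaction energy in electronic energy between the separate, relaxed molecules of the two sides at ωB97M-V/def2-TZVP//B3LYP-D3(BJ)/def2-SVP in the gas phase proved 23.6 kcal/mol too high.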